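`C[c:4]1[n:1][n:6](-c2c(F)c(F)c(F)c(F)c2F)[c:9](=O)[o:5]1`

Two bonds have to break, C4-O5 and N6-C9, and both belong to the ring in this reaction: `C[c:4]1[n:1][n:6](-c2c(F)c(F)c(F)c(F)c2F)[c:9](=O)[o:5]1>>C[C:4]#[N+:1][N-:6]c1c(F)c(F)c(F)c(F)c1F.O=[C:9]=[O:5]`.

As drawn, from left to right, this step is a loss of carbon dioxide from a 1,3,4-oxadiazol-2(3H)-one to a nitrile imine.

The starting material is built on a five-membered ring, and all five ring atoms carry labels: going around, they are C4, N1, N6, C9 and O5, with O5 joined back to C4. C4 bears a methyl group and is drawn with a double bond to N1 in the usual way of writing this ring. N1 has no substituent. N6 is bonded to N1 and C9 and bears a pentafluorophenyl group, a benzene ring with fluorine on each of the five carbons beyond the one attached to N6. C9 stands between N6 and O5 and carries a carbonyl oxygen, the one oxygen outside the ring. O5 is the ring oxygen.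

Cutting C4-O5 and N6-C9 divides the ring into two pieces: C9 with its two oxygens on one side, and the chain of C4, N1 and N6 with their substituents on the other. No bond forms between atoms that were apart. In the small product, `O=[C:9]=[O:5]`, C9-O5 rises to a double bond, so C9 now bears two double bonds to oxygen. The large product, `C[C:4]#[N+:1][N-:6]c1c(F)c(F)c(F)c(F)c1F`, is an open chain with a new triple bond at C4-N1. C4 bears the methyl group, N1 carries a positive formal charge, and N6 carries a negative formal charge and the pentafluorophenyl group.

Both barriers count from the reactant at its lowest located minimum, at B3LYP-D3(BJ)/def2-SVP in the gas phase, with geometries and harmonic frequencies of that level; in this class one molecule passes through the saddle point.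

The energy that vibrations keep at absolute zero, the zero-point energy, differs between starting point and saddle point: that difference is added.

A correction of -3.4 kcal/mol leads from 50.9 kcal/mol in electronic energy to 47.5 kcal/mol with zero-point energy.

Four in five of 83 counted reactions of the class show a correction from -3.6 kcal/mol to -3.0 kcal/mol, median -3.3 kcal/mol.

Among these reactions a correction of -3.3 kcal/mol brought the electronic barrier to the one with zero-point energy, within a margin of 0.3 kcal/mol, in at least four cases in five.

What the median correction gives here, 47.6 kcal/mol, misses the computed 47.5 kcal/mol by 0.1 kcal/mol: inside the margin.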